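Look at which groups sit on the reacting atoms in `COC[C:8]1([Se@@:3](C)=[O:7])CCC[CH2:9]1>>COC[C:8]1=[CH:9]CCC1.C[Se:3][OH:7]`. C8 is a carbon of a five-membered ring. What does it carry beyond its ring bonds? A methoxymethyl group and Se3, and Se3 in turn bears a methyl group and O7, drawn with a double bond to selenium. Right next to C8 in the ring stands C9, a methylene carbon, and one of its hydrogens is H9.

Now compare the two sides, and you can say what has to change. H9-C9 breaks, H9-O7 forms and C8-Se3 breaks. C9-C8 rises to a double bond in the ring, Se3-O7 drops to a single bond, and Se3 leaves with O7 and H9 as one small molecule. As drawn, from left to right, this step is a selenoxide syn elimination.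

The saddle point and the minima on both sides were optimised at B3LYP-D3(BJ)/def2-SVP, and every other level you meet today is a single point on those geometries. Two questions are open. How high is the barrier at each level? And by how much does each single point differ from the geometry's own level?

Here the level is B3LYP-D3(BJ)/def2-SVP in the gas phase, energies are told in electronic energy and a barrier is measured from the reactant at its lowest located minimum, save where something else is named. On that footing the calculation finds a barrier of 17.5 kcal/mol above the reactant at its lowest located minimum, in electronic energy at B3LYP-D3(BJ)/def2-SVP in the gas phase. What about B3LYP-D3(BJ)/def2-TZVP? The single point there comes to a barrier of 20.4 kcal/mol above the reactant at its lowest located minimum, in electronic energy at B3LYP-D3(BJ)/def2-TZVP//B3LYP-D3(BJ)/def2-SVP in the gas phase. And M06-2X/def2-TZVP? Here you have a barrier of 26.0 kcal/mol above the reactant at its lowest located minimum, in electronic energy at M06-2X/def2-TZVP//B3LYP-D3(BJ)/def2-SVP in the gas phase. Finally, PBE0-D3(BJ)/def2-SVP: its single point yields a barrier of 19.2 kcal/mol above the reactant at its lowest located minimum, in electronic energy at PBE0-D3(BJ)/def2-SVP//B3LYP-D3(BJ)/def2-SVP in the gas phase.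

Now turn to the two ends of the step. Begin with a reaction energy of 3.9 kcal/mol between the separate, relaxed molecules of the two sides, in electronic energy at B3LYP-D3(BJ)/def2-SVP in the gas phase. Then comes a reaction energy of 2.9 kcal/mol between the separate, relaxed molecules of the two sides, in electronic energy at B3LYP-D3(BJ)/def2-TZVP//B3LYP-D3(BJ)/def2-SVP in the gas phase. Next in the same order stands a reaction energy of 2.1 kcal/mol between the separate, relaxed molecules of the two sides, in electronic energy at M06-2X/def2-TZVP//B3LYP-D3(BJ)/def2-SVP in the gas phase. The fourth entry is a reaction energy of 6.9 kcal/mol between the separate, relaxed molecules of the two sides, in electronic energy at PBE0-D3(BJ)/def2-SVP//B3LYP-D3(BJ)/def2-SVP in the gas phase.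

Back to the barrier and the second question, taking the single points in the order you have just heard. For the first of them, set against B3LYP-D3(BJ)/def2-SVP, B3LYP-D3(BJ)/def2-TZVP//B3LYP-D3(BJ)/def2-SVP raises the barrier, counted from the reactant at its lowest located minimum, by 2.9 kcal/mol; both barriers are in electronic energy in the gas phase. For the second, set against B3LYP-D3(BJ)/def2-SVP, M06-2X/def2-TZVP//B3LYP-D3(BJ)/def2-SVP raises the barrier, counted from the reactant at its lowest located minimum, by 8.5 kcal/mol; both barriers are in electronic energy in the gas phase. And for the third, set against B3LYP-D3(BJ)/def2-SVP, PBE0-D3(BJ)/def2-SVP//B3LYP-D3(BJ)/def2-SVP raises the barrier, counted from the reactant at its lowest located minimum, by 1.7 kcal/mol; both barriers are in electronic energy in the gas phase.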